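What exactly is the barrier of this step, when one saddle point can be quoted as several numbers?

Let us start from the drawing: `O=C(C(F)(F)F)/[CH:3]=[S+:4]/[O-:7].CC(C)(C)[C:1]#[CH:8]>>CC(C)(C)[C:1]1=[CH:8][C@@H:3](C(=O)C(F)(F)F)[S:4][O:7]1`. On the left, C3 carries one hydrogen and a carbonyl group, and that carbonyl group bears a trifluoromethyl group. C3 is double-bonded to S4, which carries the formal positive charge, and the formal negative charge sits on O7, the atom attached to S4. In the alkyne, C1 bears the tert-butyl group and C8 bears a hydrogen. Two bonds form, C3-C8 and O7-C1. C3-S4 drops to a single bond. C1 and C8 are joined by a triple bond on the left and a double bond on the right, and the product holds a five-membered ring.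

The step drawn here, read from left to right, is a 1,3-dipolar cycloaddition of a sulfine (a thiocarbonyl oxide) to an alkyne. This sulfine has two forms, and this step starts from the one with the larger group on carbon across from the oxygen; its barrier and reaction energy count from that form alone.

So we have a few questions to settle. How high is the saddle point above the starting molecules? What happens to that height as we change the kind of energy? And what happens when we change the place where the count begins?

Let us fix a reference point: the level is ωB97M-V/def2-TZVP//B3LYP-D3(BJ)/def2-SVP in the gas phase, the energies are given in electronic energy and a barrier is counted from the separated molecules, unless something else is named. The saddle point then carries a barrier of 20.2 kcal/mol at ωB97M-V/def2-TZVP//B3LYP-D3(BJ)/def2-SVP in the gas phase, in electronic energy, above the separated molecules.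

Now we go through the kinds of energy in turn. With zero-point energy included, the step carries a barrier of 21.1 kcal/mol at ωB97M-V/def2-TZVP//B3LYP-D3(BJ)/def2-SVP in the gas phase, in electronic energy with zero-point energy, above the separated molecules. The enthalpy of activation is the difference in enthalpy between the saddle point and the starting point of the count. For this step the calculation gives a barrier of 20.7 kcal/mol at ωB97M-V/def2-TZVP//B3LYP-D3(BJ)/def2-SVP in the gas phase, in enthalpy, above the separated molecules. Free energy comes next, and there the saddle point has a barrier of 33.9 kcal/mol at ωB97M-V/def2-TZVP//B3LYP-D3(BJ)/def2-SVP in the gas phase, in free energy (harmonic, 1 atm), above the separated molecules. With the low modes treated after Grimme, the value becomes a barrier of 34.7 kcal/mol at ωB97M-V/def2-TZVP//B3LYP-D3(BJ)/def2-SVP in the gas phase, in free energy (low modes after Grimme, 1 atm), above the separated molecules. Then comes the standard state, where the harmonic treatment gives a barrier of 32.0 kcal/mol at ωB97M-V/def2-TZVP//B3LYP-D3(BJ)/def2-SVP in the gas phase, in free energy (harmonic, 1 M), above the separated molecules. The Grimme treatment on that state gives a barrier of 32.8 kcal/mol at ωB97M-V/def2-TZVP//B3LYP-D3(BJ)/def2-SVP in the gas phase, in free energy (low modes after Grimme, 1 M), above the separated molecules.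

Up to here, every value began at the separated molecules. The count can also begin at a second point, and from there the saddle point has a barrier of 24.7 kcal/mol at ωB97M-V/def2-TZVP//B3LYP-D3(BJ)/def2-SVP in the gas phase, in electronic energy, above the complex of the two partners. The free-energy counterpart is a barrier of 26.8 kcal/mol at ωB97M-V/def2-TZVP//B3LYP-D3(BJ)/def2-SVP in the gas phase, in free energy (low modes after Grimme, 1 M), above the complex of the two partners.

How far apart do the two zeros lie? Counted from the complex of the two partners the barrier in electronic energy at B3LYP-D3(BJ)/def2-SVP in the gas phase is 8.5 kcal/mol higher than counted from the separated molecules. The depth of the complex is no sharp number here: in a double-zeta basis close partners borrow each other's basis functions, and that lowers both the complex and the transition state by a few kcal/mol against the separated molecules.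

Where does the step lead? It ends at the ring on the right of the drawing. The step shows a -49.8 kcal/mol reaction energy at ωB97M-V/def2-TZVP//B3LYP-D3(BJ)/def2-SVP in the gas phase, in electronic energy, between the minima at the two ends of the path. The same path has a -56.6 kcal/mol reaction energy at B3LYP-D3(BJ)/def2-SVP in the gas phase, in electronic energy, between the minima at the two ends of the path.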